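On seeing the structures, the forecaster thought of a cycloaddition in which the furan ring supplies four carbons and the nitro alkene two. The drawn reaction is `N#C[c:8]1[cH:3][cH:4]o[cH:6]1.O=[N+]([O-])[CH:1]=[CH2:5]>>N#C[C:8]1=[CH:3][C@@H:4]2O[C@H:6]1[C@H:1]([N+](=O)[O-])[CH2:5]2`, and partner A is `N#C[c:8]1[cH:3][cH:4]o[cH:6]1`, which bears C3, C4, C6 and C8, and partner B is `[CH2:5]=[CH:1][N+](=O)[O-]`, which bears C1 and C5. Two bonds form, C4-C5 and C6-C1; the nitro group stands on C1 and the cyano group on C8, the neighbour of C6.

The forecaster reasoned that the nitro group would put the largest lobe of the alkene's empty orbital on the terminal C5. It reasoned that the cyano group next to C6 would leave C6 a smaller share of the ring's highest filled orbital than C4. The bond from C4 to C5 was therefore expected to be the shorter of the two at the saddle point, and the bond from C6 to C1 was expected to be noticeably longer. For the barrier, the forecaster argued that the furan would give up its ring stabilisation and that the cyano group would make it a reluctant partner. The forecaster also assumed that bringing two molecules together would add to a free energy counted from separate reactants, and it thought that the polarised alkene would not offset these costs. With one bond expected to be fairly advanced and the other still long, the forecaster judged that the transition state would be central.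

What has to be known to begin with? Whether there is one saddle point between the two sides. In the calculation, the path has a single stage, and the saddle point, endo and with the reacting atoms in a ring of six, carries a single imaginary frequency of 528i cm-1.

How long is each new bond there? The optimised structure has C4-C5 measuring 1.99 Å at the transition state. On that length, the forecast of 2.10 Å for C4-C5 came out 0.11 Å too long, which counts as a hit. The other contact appears as C6-C1 measuring 2.27 Å. The forecast of 2.60 Å for C6-C1 came out 0.33 Å too long.

Lengths alone do not tell how much bonding there is, so a definition is needed: bond orders are Wiberg bond orders in the IAO basis and charges are IAO charges, at B3LYP-D3(BJ)/def2-SVP. By that count, C4-C5 has covered 53% of the way to its product bond order at the transition state, and C6-C1 has covered 36% of the way to its product bond order. For the pair, the two forming bonds have made 45% of their change in bond order on average. As to where the saddle point lies between the two sides, the blind forecast that the transition state would be central holds: this is a central transition state.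

What does reaching this geometry cost? A convention comes before any energy: barriers are counted from the separated molecules; unless something else is named they are given in free energy (harmonic, 1 atm), in the gas phase, at ωB97M-V/def2-TZVP//B3LYP-D3(BJ)/def2-SVP. The bookkeeping of the two fragments is this: the 20.9 kcal/mol of electronic energy to distort partner A, the 13.5 kcal/mol of electronic energy to distort partner B and the electronic interaction energy of -20.2 kcal/mol between them add up to the barrier of 14.2 kcal/mol in electronic energy above the separated molecules at B3LYP-D3(BJ)/def2-SVP in the gas phase. Where does the product lie? The computed balance is a reaction energy of 2.1 kcal/mol in free energy (harmonic, 1 atm) between the separate, relaxed molecules of the two sides at ωB97M-V/def2-TZVP//B3LYP-D3(BJ)/def2-SVP in the gas phase. How high, finally, is the climb in the quantity that was asked for? The calculation yields a barrier in free energy (harmonic, 1 atm) above the separated molecules at ωB97M-V/def2-TZVP//B3LYP-D3(BJ)/def2-SVP in the gas phase that comes to 33.1 kcal/mol. Set against this number, the blind forecast of 29.0 kcal/mol for the barrier in free energy (harmonic, 1 atm) above the separated molecules at ωB97M-V/def2-TZVP//B3LYP-D3(BJ)/def2-SVP in the gas phase came out 4.1 kcal/mol too low.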